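What do the drawn structures say before any energy is asked for? In `[H]/N=[CH:3]/[C:9](=[N:8]/N)[NH2:6]` the carbon C3 carries the hydrogen H3 and is doubly bonded to an imine nitrogen. Its neighbour C9 bears the amino nitrogen N6 and is doubly bonded to N8, and N8 in turn carries a further amino group. In `N=[C:3]=[C:9]([NH:8]N)[NH2:6]` the former H3 sits on N8, and C3 stands between two double bonds, one to its nitrogen and one to C9.

Which bonds must change? C3-H3 breaks and N8-H3 forms. The atoms H3, C3, C9 and N8 are the ones involved, and at the saddle point the reacting atoms form a ring of four atoms.

The saddle point and the minima on both sides of it were optimised at B3LYP-D3(BJ)/def2-SVP in the gas phase; every other level is a single point on those geometries. A sceptic asks at once what kind of number a barrier is here. As to the convention, what follows is electronic energy at B3LYP-D3(BJ)/def2-SVP in the gas phase wherever nothing else is named, with each barrier counted from the minimum at the reactant end of the path.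

Three things have to be known. What does the dispersion term do to the height of this saddle point? What does each of the two other levels do to it? And how high is the barrier itself in each case?

The dispersion term is taken before the rest: at B3LYP-D3(BJ)/def2-SVP, in electronic energy, the D3(BJ) dispersion term moves the barrier, counted from the minimum at the reactant end of the path, by 0.3 kcal/mol, which counts as about the same.

Next is the change of both density functional and basis set on the same geometries. What does the M06-2X level do? The single points answer that set against B3LYP-D3(BJ)/def2-SVP, M06-2X/def2-TZVP//B3LYP-D3(BJ)/def2-SVP raises the barrier, counted from the minimum at the reactant end of the path, by 1.6 kcal/mol, both in electronic energy in the gas phase.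

And the remaining level? Here, set against B3LYP-D3(BJ)/def2-SVP, ωB97M-V/def2-TZVP//B3LYP-D3(BJ)/def2-SVP moves the barrier, counted from the minimum at the reactant end of the path, by 0.1 kcal/mol, which counts as about the same, both in electronic energy in the gas phase.

With the shifts known, the heights themselves can be asked for, in the same order of levels. The geometry's own level yields a 61.9 kcal/mol barrier in electronic energy above the minimum at the reactant end of the path at B3LYP-D3(BJ)/def2-SVP in the gas phase. Leaving the dispersion term out, the calculation finds a 61.6 kcal/mol barrier in electronic energy above the minimum at the reactant end of the path at B3LYP/def2-SVP//B3LYP-D3(BJ)/def2-SVP in the gas phase. The M06-2X single points return a 63.6 kcal/mol barrier in electronic energy above the minimum at the reactant end of the path at M06-2X/def2-TZVP//B3LYP-D3(BJ)/def2-SVP in the gas phase. The remaining single points come to a 61.9 kcal/mol barrier in electronic energy above the minimum at the reactant end of the path at ωB97M-V/def2-TZVP//B3LYP-D3(BJ)/def2-SVP in the gas phase.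

What lies at the other end of the path, where the former H3 rests on N8? At the geometry's own level the step has a reaction energy in electronic energy between the minima at the two ends of the path at B3LYP-D3(BJ)/def2-SVP in the gas phase that comes to 49.6 kcal/mol. The same question put to the level free of the dispersion term brings a reaction energy in electronic energy between the minima at the two ends of the path at B3LYP/def2-SVP//B3LYP-D3(BJ)/def2-SVP in the gas phase that comes to 49.4 kcal/mol. For the M06-2X single points the computed result is a reaction energy in electronic energy between the minima at the two ends of the path at M06-2X/def2-TZVP//B3LYP-D3(BJ)/def2-SVP in the gas phase that comes to 48.3 kcal/mol. The remaining level completes the set with a reaction energy in electronic energy between the minima at the two ends of the path at ωB97M-V/def2-TZVP//B3LYP-D3(BJ)/def2-SVP in the gas phase that comes to 46.4 kcal/mol.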